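Which bonds have to be made and broken in `N#C[C@H:8]1[C:5](=O)[CH:9]=[C:4]1F>>N#C/[CH:8]=[C:4](\F)[CH:9]=[C:5]=O`?

As drawn, from left to right, this step is an electrocyclic ring opening of a cyclobutenone to a vinylketene.

Start with the one bond that breaks: C5-C8, which joins the carbonyl carbon C5 to the ring carbon C8. The drawn reaction has one molecule on each side, and both hold the same atoms. No pair of atoms that stands apart in the reactant is joined in the product, so no bond forms as drawn.

Three other bonds change their order. C5-C9 rises to a double bond. C4-C8 rises to a double bond. C9-C4 drops to a single bond. Those four bonds are the whole list of changes; the cyano group, the carbon-fluorine bond and the carbon-oxygen double bond stand as drawn on both sides.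

Now look at what carries these bonds in the reactant. It is a four-membered ring with one carbon-carbon double bond and one ketone carbonyl group. Round the ring the atoms stand as C8, C5, C9 and C4, and C4 is bonded back to C8. C8 is the one saturated ring carbon: it bears a hydrogen and the cyano group, and it is a stereocentre as drawn. C5 bears the carbonyl oxygen. C9 bears a hydrogen, C4 bears the fluorine, and these two atoms share the ring's double bond.

The product is an open chain. New in it is the ketene unit, in which C5 has double bonds to C9 and to its oxygen. Also new is the double bond between C4 and C8, with the fluorine on C4 and the hydrogen and cyano group on C8. As drawn, the cyano group and the fluorine stand on the same side of that double bond.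

In this class one molecule passes through the saddle point; level, geometries and harmonic frequencies: B3LYP-D3(BJ)/def2-SVP; an ideal gas, 298.15 K, 1 atm; barriers count from the reactant at its lowest located minimum.

From electronic to Gibbs free energy a barrier adds three changes: zero-point energy, thermal enthalpy, and entropy times minus the temperature.

In electronic energy 14.6 kcal/mol, in free energy 13.2 kcal/mol: this reaction's correction comes to -1.4 kcal/mol.

Over 606 counted reactions of the class: a median of -1.8 kcal/mol, -2.4 kcal/mol to -1.3 kcal/mol for four in five; here it lies inside that range.

Among these reactions a correction of -1.8 kcal/mol brought the electronic barrier to the one in free energy, within a margin of 0.6 kcal/mol, in at least four cases in five.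

14.6 kcal/mol less 1.8 kcal/mol leaves 12.8 kcal/mol; computed: 13.2 kcal/mol; the gap, 0.4 kcal/mol, lies inside the margin.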